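`CCO[C:2]1=[C:3](C(=O)OC)[C:4](=[O:9])[C:5](=[O:10])[N:1]1C`

Which bonds have to go, and which have to appear, when you set the two sides of this step against each other? Look at N1-C5 and C5-C4 in the reaction as drawn: `CCO[C:2]1=[C:3](C(=O)OC)[C:4](=[O:9])[C:5](=[O:10])[N:1]1C>>CCO/[C:2]([C:3](C(=O)OC)=[C:4]=[O:9])=[N:1]\C.[C-:5]#[O+:10]`. As drawn, from left to right, this step is a loss of carbon monoxide from a pyrrole-2,3-dione to an imidoylketene.

Start on the left. You have one molecule there, a five-membered ring holding one nitrogen and four carbons. N1 carries a methyl group and is bonded to C2 and C5. C2 carries an ethoxy group and is double-bonded to C3, which carries a methyl ester group. C4 and C5 are neighbouring carbonyl carbons, with O9 on C4 and O10 on C5.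

What stands on the right? Two molecules: an open chain and the diatomic C5-O10 unit. That unit's double bond from the left side is drawn triple here, with a formal negative charge on C5 and a formal positive charge on O10.

What is gone? N1-C5 breaks and C5-C4 breaks: two bonds are lost, and C5 departs with O10 as its one partner.

What is new? No pair of atoms is joined on the right that was unjoined on the left. The chain differs from the ring in its bond types. N1-C2 rises to a double bond. C3-C2 drops to a single bond. C4-C3 rises to a double bond. N1 now has two neighbours, C2 and its methyl carbon, and C4 has two, C3 and O9, each joined by a double bond.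

A reaction energy is the difference between the separate, relaxed molecules of the two sides; the two levels differ in how the energy is computed, not in the structures: the geometries are those of B3LYP-D3(BJ)/def2-SVP; the comparison is of electronic energies in the gas phase. From B3LYP-D3(BJ)/def2-SVP to B3LYP-D3(BJ)/def2-TZVP this step's reaction energy goes from 41.6 kcal/mol to 32.7 kcal/mol; the shift is -8.9 kcal/mol. Over 226 counted steps of this class, shifts run from -9.6 kcal/mol to -8.5 kcal/mol in eight cases of ten, with a median of -9.1 kcal/mol; this step, one of those counted, lies inside that span. On a further step of the class, take 9.1 kcal/mol off the value at B3LYP-D3(BJ)/def2-SVP, and the result estimates that step's reaction energy at B3LYP-D3(BJ)/def2-TZVP, with a margin of 0.6 kcal/mol, as far as that span reaches from the median; the margin is on the shift between the two levels alone, not on how accurate either level is. Applied to this step, the rule turns 41.6 kcal/mol into 32.5 kcal/mol (less 9.1 kcal/mol), where B3LYP-D3(BJ)/def2-TZVP gives 32.7 kcal/mol, a gap of 0.2 kcal/mol, inside the margin.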